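`CC[C:7](=O)[N:4](C)/[CH:2]=[N:6]/c1cccc(C#N)c1`

We have C7-N6 to form and C7-N4 to break, and we write the step on the board: `CC[C:7](=O)[N:4](C)/[CH:2]=[N:6]/c1cccc(C#N)c1>>CC[C:7](=O)[N:6](c1cccc(C#N)c1)/[CH:2]=[N:4]/C`. As drawn, from left to right, this step is a 1,3-shift of an acyl group between the two nitrogens of an amidine.

Let us read the two structures slowly. On the left, C7, the carbonyl carbon of the acyl group with its ethyl chain, is bonded to N4, and N4 also carries a methyl group. N6 carries the cyanophenyl ring. Both nitrogens are bonded to C2, the carbon between them that bears a hydrogen. C2 is drawn with a double bond to N6 and a single bond to N4. On the right, the drawing has swapped: N4-C2 rises to a double bond and C2-N6 drops to a single bond. The methyl group stays on N4 and the ring stays on N6. The two nitrogens carry different groups, so the two ends of the step are different molecules.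

Three questions go up on the board. How high is the saddle point above the reactant? Where does the product lie against the reactant? How far does each number differ from one level to another?

We work with one set of structures: the saddle point and the minima on both sides are optimised at B3LYP-D3(BJ)/def2-SVP, and every other level is a single point on those geometries. Here the level is B3LYP-D3(BJ)/def2-SVP in the gas phase, energies are told in electronic energy and a barrier is measured from the reactant at its lowest located minimum, save where something else is named. For the passage of the acyl group from N4 to N6, the calculation finds a 39.0 kcal/mol barrier at B3LYP-D3(BJ)/def2-SVP in the gas phase, in electronic energy, above the reactant at its lowest located minimum. The next name on our list brings a 41.9 kcal/mol barrier at M06-2X/6-311+G(d,p)//B3LYP-D3(BJ)/def2-SVP in the gas phase, in electronic energy, above the reactant at its lowest located minimum. The remaining name brings a 40.0 kcal/mol barrier at ωB97X-D/def2-TZVP//B3LYP-D3(BJ)/def2-SVP in the gas phase, in electronic energy, above the reactant at its lowest located minimum.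

Now the other end of the step, the product with the acyl group on N6. Between the two ends, we write down a 6.5 kcal/mol reaction energy at B3LYP-D3(BJ)/def2-SVP in the gas phase, in electronic energy, between the reactant and the product, each at its lowest located minimum. The first of the single points comes to a 5.9 kcal/mol reaction energy at M06-2X/6-311+G(d,p)//B3LYP-D3(BJ)/def2-SVP in the gas phase, in electronic energy, between the reactant and the product, each at its lowest located minimum. The second comes to a 5.5 kcal/mol reaction energy at ωB97X-D/def2-TZVP//B3LYP-D3(BJ)/def2-SVP in the gas phase, in electronic energy, between the reactant and the product, each at its lowest located minimum.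

We return to the saddle point and take the levels in the same order, each beside the level of the geometry. From B3LYP-D3(BJ)/def2-SVP to M06-2X/6-311+G(d,p)//B3LYP-D3(BJ)/def2-SVP the barrier, counted from the reactant at its lowest located minimum, rises by 2.9 kcal/mol; both barriers are in electronic energy in the gas phase. From B3LYP-D3(BJ)/def2-SVP to ωB97X-D/def2-TZVP//B3LYP-D3(BJ)/def2-SVP the barrier, counted from the reactant at its lowest located minimum, moves by 1.0 kcal/mol: the two values count as about the same; both barriers are in electronic energy in the gas phase.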